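Start with what is drawn in `CC(C)C[C:3]1=[C:8](C#N)[C@@H:5]2O[C@H:6]1[CH:2]=[CH:7]2`. C3 carries an isobutyl group, and C8, its double-bond partner, carries a cyano group. Next door sit C5 and C6, the two ring-junction carbons, each with one hydrogen and each bonded to the bridging oxygen. C5 is joined to C8 and C7, and C6 is joined to C3 and C2. C2 and C7 make up the other double bond, and each carries one hydrogen and nothing else. The molecule therefore has two two-carbon bridges between C5 and C6, one bare and one bearing both groups. The ends of that second bridge are unlike: the cyano-bearing C8 is tied to C5, and the isobutyl-bearing C3 is tied to C6.

The molecule can come apart in two ways, and each way leaves a furan ring. One path is `CC(C)C[C:3]1=[C:8](C#N)[C@@H:5]2O[C@H:6]1[CH:2]=[CH:7]2>>CC(C)C[c:3]1[c:8](C#N)[cH:5]o[cH:6]1.[CH:7]#[CH:2]`. Here C5-C7 breaks and C6-C2 breaks, the bare bridge leaves as acetylene, and the furan keeps both groups. In that ring C5-C8 rises to a double bond, C3-C6 rises to a double bond and C8-C3 drops to a single bond, while in the leaving bridge C2-C7 rises to a triple bond. The other path is `CC(C)C[C:3]1=[C:8](C#N)[C@@H:5]2O[C@H:6]1[CH:2]=[CH:7]2>>CC(C)C[C:3]#[C:8]C#N.o1[cH:5][cH:7][cH:2][cH:6]1`. Here C5-C8 breaks and C6-C3 breaks, the substituted bridge leaves as an alkyne with the isobutyl group at one end and the cyano group at the other, and plain furan remains. In this furan C5-C7 rises to a double bond, C2-C6 rises to a double bond and C7-C2 drops to a single bond, while in the leaving bridge C3-C8 rises to a triple bond. Each path breaks one bond at C5 and one at C6, and the oxygen ends up in the furan ring each time.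

A word on terms for what comes: the bond orders are of Wiberg's kind, in the IAO basis and the charges are IAO charges, at B3LYP-D3(BJ)/def2-SVP. Three things are open. Do the two breaking bonds of a path stretch evenly at its transition state? How high is each barrier from the shared starting structure? Where do the two transition states differ?

Take the acetylene path. Its saddle point has lengths of 2.10 Å for C5-C7 and 2.23 Å for C6-C2 at the transition state of the loss of less substituted bridge path. Now the path that sends off the alkyne, with its two unlike ends. Its saddle point has lengths of 2.31 Å for C5-C8 and 2.00 Å for C6-C3 at the transition state of the loss of more substituted bridge path. Which of these two bonds has moved further? In the calculation, C5-C8 is further along than C6-C3 at the transition state of the loss of more substituted bridge path.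

Now the heights. The level is ωB97M-V/def2-TZVP//B3LYP-D3(BJ)/def2-SVP in the gas phase and the energies are given in electronic energy, unless something else is named; a barrier is counted from the reactant at its lowest located minimum. Between the two paths, going from the loss of more substituted bridge path to the loss of less substituted bridge path raises the barrier in electronic energy above the reactant at its lowest located minimum at ωB97M-V/def2-TZVP//B3LYP-D3(BJ)/def2-SVP in the gas phase by 3.4 kcal/mol, from 39.9 kcal/mol to 43.3 kcal/mol. The loss of more substituted bridge path is favoured over the loss of less substituted bridge path, of the paths computed.

Where does each saddle point stand along its own path? The transition state of the loss of less substituted bridge path is late, while the transition state of the loss of more substituted bridge path is central.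

What about charge? At the ring-junction carbons, the two paths are about the same in the charge on C5 and the charge on C6, all at the transition state. Next come the carbons of the leaving bridge. The acetylene path has C2 with a charge of -0.21 e at the transition state of the loss of less substituted bridge path and C7 with a charge of -0.21 e. The alkyne path has C3 with a charge of 0.01 e at the transition state of the loss of more substituted bridge path and C8 with a charge of -0.15 e.

What do the separated products come to at the end of each path? The reaction energy in electronic energy between the separate, relaxed molecules of the two sides at ωB97M-V/def2-TZVP//B3LYP-D3(BJ)/def2-SVP in the gas phase on the loss of less substituted bridge path, 18.7 kcal/mol, is higher than that on the loss of more substituted bridge path, 16.8 kcal/mol.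

One further comparison of barriers remains. The barrier in electronic energy above the reactant at its lowest located minimum at B3LYP-D3(BJ)/def2-SVP in the gas phase on the loss of less substituted bridge path, 38.5 kcal/mol, is higher than that on the loss of more substituted bridge path, 32.5 kcal/mol.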